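`C[Se@:2](=[O:8])[C:4]1(Cc2ccccc2)CC[CH2:9]1`

Se2 in `C[Se@:2](=[O:8])[C:4]1(Cc2ccccc2)CC[CH2:9]1` carries a methyl group and the oxygen O8, and its third bond runs to C4. C4 is a ring carbon that also bears a benzyl group. The ring of this molecule has four carbons. Next to C4 in the ring stands C9, a methylene carbon, and H9 is one of its two hydrogens. Se2 is drawn here with a defined configuration. The whole step as drawn: `C[Se@:2](=[O:8])[C:4]1(Cc2ccccc2)CC[CH2:9]1>>C[Se:2][OH:8].c1ccc(C[C:4]2=[CH:9]CC2)cc1`. The step drawn here, read from left to right, is a selenoxide syn elimination.

One molecule stands on the left and two stand on the right. The first of the two, `C[Se:2][OH:8]`, is a small selenium compound: a methyl group on Se2, a single bond from Se2 to O8, and the former H9 on O8. The second, `c1ccc(C[C:4]2=[CH:9]CC2)cc1`, is a cyclobutene with the benzyl group on the alkene carbon C4, and C9 is the other alkene carbon, with one hydrogen left on it. H9 passes from C9 to O8, so H9-O8 is a new bond and H9-C9 is gone. C4-Se2 breaks as well. C9-C4 rises to a double bond. The selenium-oxygen link is drawn double on the left and single on the right.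

The energies are electronic, in the gas phase; the geometries come from B3LYP-D3(BJ)/def2-SVP and stay the same at both levels; reaction energies are differences between the separate, relaxed molecules of the two sides. The reaction energy of this step is 5.3 kcal/mol at M06-2X/def2-TZVP, 6.5 kcal/mol at ωB97M-V/def2-TZVP, a shift of +1.2 kcal/mol. For this class (151 counted steps), the shift has its median at +1.0 kcal/mol; +0.6 kcal/mol to +1.5 kcal/mol holds eight of ten; this step is among those counted and lies inside that span. As to a further step of the class, add 1.0 kcal/mol to the value at M06-2X/def2-TZVP, and the result estimates that step's reaction energy at ωB97M-V/def2-TZVP, allowing 0.5 kcal/mol (how far that span reaches from its median); what the margin covers is the shift's spread among the counted steps, not the error of either level. On this step: 5.3 kcal/mol plus 1.0 kcal/mol gives 6.3 kcal/mol, where ωB97M-V/def2-TZVP gives 6.5 kcal/mol; the difference, 0.2 kcal/mol, is inside the margin; taken over unchanged, the value at M06-2X/def2-TZVP would lie 1.2 kcal/mol from the one at ωB97M-V/def2-TZVP.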